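An isoxazole ring and a benzene ring stand at the ends of this molecule, and a chain holding an amide joins them: `c1cc([c:3]([c:1](c1)C)[N:4]([C:6](=[O:5])COc1onc(c1C)C(F)(F)F)[CH3:2])C`. The isoxazole carries a methyl group on its middle carbon, a trifluoromethyl group on the carbon beside the ring nitrogen, and an ether oxygen on the carbon beside the ring oxygen. From that ether oxygen a methylene group leads to the carbonyl carbon C6, which bears O5 and N4. The benzene ring meets N4 through C3. The step is a rotation around the bond from carbon to nitrogen of an N-aryl amide. The nitrogen N4 holds the methyl carbon C2 and the ring carbon C3, and these groups change places around the axis. Both ring carbons beside C3, C1 among them, carry a methyl group, and these ortho methyl groups stand on either side of the N4-C3 bond. Both energies and geometries are those of OrbMol v2, a neural network potential. The drawing gives the connections and leaves the shape open. Which group on N4 lies on the side of O5 at each end of the motion? How do the groups on N4 stand against the carbonyl oxygen on the way over? What becomes of the C6-N4 bond and of the carbonyl bond as the turn proceeds? Does N4 keep its bonds in a plane, and how does the benzene ring stand against the amide? What does the turn cost in energy?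

The side of O5 is held by C2 in the starting form and by C3 in the final form. The torsion angle O5-C6-N4-C2 goes from about 0° through 69° at the top of the barrier to about 175°. In the starting form the torsion O5-C6-N4-C3 is about 180°, at the top of the barrier -72°, in the final form about 5°. At the top of the barrier both groups on N4 lean toward O5, one on each face of the carbonyl plane. C6-N4 runs from 1.35 Å in the starting form to 1.43 Å at the top of the barrier and to 1.36 Å in the final form. C6-O5 runs from 1.22 Å in the starting form to 1.20 Å at the top of the barrier and to 1.21 Å in the final form. The angle sum at N4 reads about 345° at the top of the barrier, against 360° in the starting form and 360° in the final form. Just one of the two ways over the top was followed. The tilt about C3-N4, counted from flat, moves from about 90° through about 60° at the top of the barrier to about 85°.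

The energies now complete the walk. Gas-phase electronic energy is meant, counted from the starting form. The motion carries a barrier of 22.2 kcal/mol. The barrier rests on one starting conformer. Counted from the start, the final form is 3.3 kcal/mol higher. The same profile gives 18.9 kcal/mol for the reverse step. OrbMol v2 imitates ωB97M-V/def2-TZVPD.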